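What happens to this cycloaddition when the hydrogen on the alkyne is swapped for a trimethylsilyl group?

Let us begin with the drawing, because much can be read from it: `O=c1o[cH:7][cH:2][cH:8][c:4]1F.C[Si](C)(C)[C:1]#[CH:6]>>C[Si](C)(C)[C:1]1=[CH:6][C@:4]2(F)C(=O)O[C@H:7]1[CH:2]=[CH:8]2`. The ring partner, `O=c1o[cH:7][cH:2][cH:8][c:4]1F`, is a six-membered ring with one oxygen in it. Fluorine sits on C4, which is bonded to the carbonyl carbon, and the ring oxygen sits on C7. On the alkyne, C1 carries the trimethylsilyl group and C6 carries a hydrogen. C4-C6 and C7-C1 form, so the group stands directly on an atom that gains a bond. In the product, C2-C8 rises to a double bond and C6-C1 remains as a double bond. The ring oxygen and the carbonyl carbon end up in a bridge between C7 and C4. In the other member, `O=c1o[cH:7][cH:2][cH:8][c:4]1F.[CH:6]#[CH:1]>>O=C1O[C@H:7]2[CH:2]=[CH:8][C@:4]1(F)[CH:6]=[CH:1]2`, C1 carries a hydrogen in that place.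

Now for what a forecaster made of these structures. The forecaster pictured the silyl group right over the forming C7-C1 bond. The bending alkyne would have to push that group away from the ring. The forecaster judged the pairing of C6 with C4 to be a poor match of polarity. The small donor benefit of silicon was thought to fall short of these costs. The forecaster concluded that the hydrogen member would have the lower barrier and guessed at the size of the gap.

What follows is electronic energy at ωB97M-V/def2-TZVP on geometries from B3LYP-D3(BJ)/def2-SVP in the gas phase wherever nothing else is named, with each barrier counted from the separated molecules. On the order of the two members, the blind forecast that the hydrogen member would have the lower barrier does not hold: the barrier in electronic energy above the separated molecules at ωB97M-V/def2-TZVP//B3LYP-D3(BJ)/def2-SVP in the gas phase for the hydrogen member, 21.3 kcal/mol, is higher than that for the trimethylsilyl member, 19.5 kcal/mol. The blind forecast of 2.0 kcal/mol for the gap by which the hydrogen member would lie below the other, both barriers taken in electronic energy above the separated molecules at ωB97M-V/def2-TZVP//B3LYP-D3(BJ)/def2-SVP in the gas phase, came out 3.8 kcal/mol too large. Set side by side, the barrier in electronic energy above the separated molecules at ωB97M-V/def2-TZVP//B3LYP-D3(BJ)/def2-SVP in the gas phase of the trimethylsilyl member lies 1.8 kcal/mol below that of the hydrogen member.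

Now look at the two transition states one bond at a time. The change was made on C1. The bond to ask about next is C7-C1, which closes at that carbon. C7-C1 at the transition state of the hydrogen member, 2.19 Å, is shorter than that bond at the transition state of the trimethylsilyl member, 2.25 Å.

Walk now to the other end of the alkyne. There C6 carries its hydrogen in both members, and it bonds to C4, the carbon with the fluorine. C4-C6 at the transition state of the hydrogen member, 2.24 Å, is longer than that bond at the transition state of the trimethylsilyl member, 2.15 Å.

Each member can also be read on its own: C4-C6 at the transition state of the hydrogen member, 2.24 Å, is longer than C7-C1, 2.19 Å, and C7-C1 at the transition state of the trimethylsilyl member, 2.25 Å, is longer than C4-C6, 2.15 Å.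

A distance is one way to follow a forming bond, and the change in bond order is another. By bond order is meant the Wiberg bond order in the IAO basis, at B3LYP-D3(BJ)/def2-SVP. The mean share of their change in bond order that the two forming bonds have made at the transition state of the hydrogen member, 33%, and that at the transition state of the trimethylsilyl member, 35%, are about the same. C7-C1 and C4-C6 are about equally far along at the transition state of the hydrogen member.

How evenly do the two bonds change in each member? The two members show a synchronicity of 0.93 at the transition state of the hydrogen member and a synchronicity of 0.98 at the transition state of the trimethylsilyl member. The transition state is early in both members.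

Where does the step end? The reaction energy in electronic energy between the separate, relaxed molecules of the two sides at ωB97M-V/def2-TZVP//B3LYP-D3(BJ)/def2-SVP in the gas phase for the hydrogen member, -40.9 kcal/mol, is lower than that for the trimethylsilyl member, -34.5 kcal/mol.

A second pair of barriers belongs here: the barrier in electronic energy above the separated molecules at B3LYP-D3(BJ)/def2-SVP in the gas phase for the hydrogen member, 17.4 kcal/mol, is higher than that for the trimethylsilyl member, 14.9 kcal/mol.

And the C4-C6 distance at the transition state, does it go along with the barrier in this pair?

In this pair the lower barrier in electronic energy above the separated molecules at ωB97M-V/def2-TZVP//B3LYP-D3(BJ)/def2-SVP in the gas phase goes with the shorter C4-C6 distance at the transition state.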